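One bond forms and two break in `O=[N:2][NH:5][CH2:6][CH2:8]O>>O=[N:2][CH2:8]O.[NH:5]=[CH2:6]`: C8-N2 forms, C8-C6 breaks and N5-N2 breaks.

A class means here the same pattern of bonds that form, break or change their order, between the same elements; its members are steps of two public data sets, computed anew.

What is the reactant? It is an open chain of six heavy atoms. The oxygen doubly bonded to N2 makes a nitroso group, and N2 is joined by a single bond to N5. N5 bears one hydrogen and links to the methylene carbon C6. C6 is joined to a second methylene carbon, C8, and C8 carries the hydroxyl group at the end of the chain.

What sits at each reacting atom as drawn? N2 bears its oxygen and nothing else beyond its bond to N5. N5 bears its hydrogen, C6 bears two hydrogens, and C8 bears two hydrogens and the hydroxyl oxygen.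

How are the reacting atoms connected? They stand in a row along the chain: N2, N5, C6, C8. N2 and C8 are the two ends of this row, three bonds apart as drawn, and the new bond joins them. At the saddle point the reacting atoms form a ring of four atoms.

Does any hydrogen change place? As drawn, none does, and both oxygens stay on their atoms.

What comes out? C6-N5 rises to a double bond, and this pair of atoms leaves as methanimine, `C=N`. The other product is `O=[N:2][CH2:8]O`, where the new C8-N2 bond links the nitroso nitrogen directly to the carbon bearing the hydroxyl group.

Gas phase, electronic energies, barriers from the minimum at the reactant end of the path; the geometries come from B3LYP-D3(BJ)/def2-SVP. This step's barrier reads 82.8 kcal/mol at M06-2X/def2-TZVP and 82.2 kcal/mol at ωB97M-V/def2-TZVP, a move by -0.6 kcal/mol. Eight of ten of the 48 steps of its class computed alike show a move between -1.9 kcal/mol and 0.0 kcal/mol, with a median of -1.0 kcal/mol: this step lies inside that span. For a next step of this class computed alike: add the class's median to the barrier at M06-2X/def2-TZVP and allow for 1.0 kcal/mol: in eight of ten or more of these steps the sum lay that near the barrier at ωB97M-V/def2-TZVP. On this step itself 82.8 kcal/mol with the median added gives 81.8 kcal/mol, 0.4 kcal/mol from the 82.2 kcal/mol at ωB97M-V/def2-TZVP: within that allowance; without the median added the miss is 0.6 kcal/mol; this step is itself among the 48 steps counted.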